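Start with what sits on the reacting atoms. The diene `[CH2:3]=[CH:1][C:4](=[CH2:5])F` carries a fluorine on the inner carbon C4, while C1 bears a hydrogen and C3 and C5 are methylene ends. In the quinone `O=C1[CH:9]=[CH:8]C(=O)C(F)=C1` the reacting carbons C8 and C9 each bear one hydrogen and each sit next to a carbonyl carbon. The quinone's fluorine is on the other ring double bond, away from the reacting atoms. C3-C9 forms and C5-C8 forms, so a new six-membered carbon ring is fused onto the quinone ring in `O=C1C=C(F)C(=O)[C@@H:8]2[CH2:5][C:4](F)=[CH:1][CH2:3][C@H:9]12`. C1-C4 rises to a double bond. C3-C1, C4-C5 and C9-C8 each drop to a single bond. The reacting atoms form a ring of six atoms at the endo transition state.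

Before any numbers, the view from the structures alone. The forecaster reasoned that the two carbonyl groups and the distant fluorine should make the quinone a strong acceptor. It reasoned that the fluorine on C4 would pull through the sigma frame and give back through its lone pairs, so the diene should stay a usable donor. The forecaster thought that folding the diene into its reactive shape would add some cost. For the reaction energy it expected the usual release from trading two pi bonds for two sigma bonds, and it expected lost quinone delocalisation to temper that release.

Convention for these notes: barriers are counted from the separated molecules; unless something else is named they are given in electronic energy, in the gas phase, at ωB97M-V/def2-TZVP//B3LYP-D3(BJ)/def2-SVP. For this saddle point the calculation gives a barrier of 14.7 kcal/mol in electronic energy above the separated molecules at ωB97M-V/def2-TZVP//B3LYP-D3(BJ)/def2-SVP in the gas phase. The blind forecast of 15.0 kcal/mol for the barrier in electronic energy above the separated molecules at ωB97M-V/def2-TZVP//B3LYP-D3(BJ)/def2-SVP in the gas phase lies 0.3 kcal/mol over the calculated value and counts as a hit. The whole step comes out with a -44.9 kcal/mol reaction energy in electronic energy between the separate, relaxed molecules of the two sides at ωB97M-V/def2-TZVP//B3LYP-D3(BJ)/def2-SVP in the gas phase. On that second quantity, the blind forecast of -32.0 kcal/mol for the reaction energy in electronic energy between the separate, relaxed molecules of the two sides at ωB97M-V/def2-TZVP//B3LYP-D3(BJ)/def2-SVP in the gas phase lies 12.9 kcal/mol over the calculated value.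

Now the starting point of the count. Taking the other zero, I get a barrier of 17.7 kcal/mol in electronic energy above the complex of the two partners at ωB97M-V/def2-TZVP//B3LYP-D3(BJ)/def2-SVP in the gas phase. At the level of the geometry, counted from the complex of the two partners the barrier in electronic energy at B3LYP-D3(BJ)/def2-SVP in the gas phase is 5.0 kcal/mol higher than counted from the separated molecules. One caution: in a basis of this size each partner borrows the other's basis functions once the two are close, which lowers the complex and the transition state by a few kcal/mol against the separated molecules (basis-set superposition).

Last, the level of theory on the same geometries: the barrier in electronic energy above the separated molecules in the gas phase, always with the saddle point and the minima on both sides as optimised at B3LYP-D3(BJ)/def2-SVP, comes to 8.1 kcal/mol at B3LYP-D3(BJ)/def2-SVP, 19.7 kcal/mol at B3LYP/6-31G(d), 12.1 kcal/mol at ωB97X-D/def2-SVP and 14.7 kcal/mol at ωB97M-V/def2-TZVP. Against the geometry's own level, going from B3LYP-D3(BJ)/def2-SVP to ωB97X-D/def2-SVP//B3LYP-D3(BJ)/def2-SVP, in electronic energy in the gas phase, raises the barrier, counted from the separated molecules, by 4.0 kcal/mol. Likewise, going from B3LYP-D3(BJ)/def2-SVP to B3LYP/6-31G(d)//B3LYP-D3(BJ)/def2-SVP, in electronic energy in the gas phase, raises the barrier, counted from the separated molecules, by 11.5 kcal/mol.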